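In the reaction `CN[N:3]([C:4](=O)O)[CH:8]=[CH2:1]>>CN/[N:3]=[CH:8]/[CH2:1][C:4](=O)O`, N3 of the reactant carries three groups: a carboxyl group, a vinyl group and a methylamino group. The class of this step gathers steps that start from one molecule, drawn from two public data sets and recomputed at one level, in each of which, as here, a carbon-carbon bond forms, a carbon-nitrogen bond breaks, a carbon-nitrogen single bond becomes a double bond and a carbon-carbon double bond becomes a single bond. Membership goes by the changing bonds and by which of them share an atom, not by what else the molecule bears; the largest member has 10 non-hydrogen atoms. The reactant is a carbamic acid, and N3 is bonded to a second nitrogen, which bears one hydrogen and a methyl group. C4 is the carboxyl carbon, with a carbonyl oxygen and a hydroxyl group, and C4-N3 is its sole link to the rest of the molecule. C8 is the inner vinyl carbon, bearing one hydrogen and bonded to N3. C1 is the methylene end of the vinyl group, with two hydrogens and C8 as its sole neighbour among the heavy atoms. C4-N3 breaks and C1-C4 forms, which places the carboxyl group on C1. C8-N3 rises to a double bond, and C1-C8 drops to a single bond. At the saddle point the reacting atoms N3, C4, C1 and C8 form a ring of four atoms. The product, `CN/[N:3]=[CH:8]/[CH2:1][C:4](=O)O`, is a hydrazone: N3 now bears C8 and the second nitrogen alone, and C1 is a methylene group that links C8 to the carboxyl carbon. One level throughout, B3LYP-D3(BJ)/def2-SVP, geometries and harmonic frequencies included; 298.15 K, an ideal gas at 1 atm; in this class one molecule passes through the saddle point; each barrier is taken from the minimum at the reactant end of the path. Three terms lead from the electronic barrier to the free energy of activation: zero-point energy, thermal enthalpy, and minus the temperature times the entropy, each as a change. This step's barrier goes from 53.0 kcal/mol in electronic energy to 51.5 kcal/mol in free energy: by -1.5 kcal/mol. 194 of this class's steps give a median correction of -1.7 kcal/mol; their middle four fifths span -3.4 kcal/mol to -0.6 kcal/mol; the step told here lies inside that range. Taking 1.7 kcal/mol off the electronic barrier of each of these steps gave the one in free energy to within 1.7 kcal/mol in at least four cases in five: the margin to keep. The rule's answer for this step is 51.3 kcal/mol, the calculated barrier 51.5 kcal/mol; they part by 0.2 kcal/mol: inside the margin.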